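`FC(F)(F)c1cccc([N:8]=[N+:3]=[N-:6])c1.N#C[C:1](C#N)=[CH2:2]>>N#C[C:1]1(C#N)[N:8](c2cccc(C(F)(F)F)c2)[N:3]=[N:6][CH2:2]1`

`CC[N:8]=[N+:3]=[N-:6].N#C[C:1](C#N)=[CH2:2]>>CC[N:8]1[N:3]=[N:6][CH2:2][C:1]1(C#N)C#N`

The pair shown is made of two reactions of a single class: each time, from left to right as drawn, a 1,3-dipolar cycloaddition of an azide to an alkene.

Both reactions share one alkene, `N#C[C:1](C#N)=[CH2:2]`, in which C1 bears two cyano groups and C2 is a methylene end. Both also share the chain of three nitrogen atoms, N8, N3 and N6, with N3 in the middle and N6 at the free terminus. On the left-hand side of each reaction stand two separate molecules: that alkene and an azide, which is `[N-:6]=[N+:3]=[N:8]c1cccc(C(F)(F)F)c1` in the 3-(trifluoromethyl)phenyl member and `CC[N:8]=[N+:3]=[N-:6]` in the ethyl member. On the right-hand side stands a single molecule with a five-membered ring of C1, C2, N6, N3 and N8: `N#CC1(C#N)CN=NN1c1cccc(C(F)(F)F)c1` in the 3-(trifluoromethyl)phenyl member and `CCN1N=NCC1(C#N)C#N` in the ethyl member.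

In both members, the right-hand side has two bonds that the left-hand side lacks, N8-C1 and N6-C2. No bond between the labelled atoms is gone, but C1-C2 drops to a single bond and N8-N3 drops to a single bond. The formal charges drawn on N3 and N6 on the left-hand side are absent on the right-hand side.

The one group that is changed stands on N8. In the 3-(trifluoromethyl)phenyl member it is a benzene ring, bonded to N8 through a ring carbon, with the trifluoromethyl group meta to N8. In the ethyl member it is an ethyl group, bonded to N8 through its methylene carbon. The group therefore sits on an atom whose bonds change, on both sides of the reaction, and on the right-hand side N8 joins it to C1.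

Reactants and products keep the structures optimised at B3LYP-D3(BJ)/def2-SVP, at whichever level their energy is computed; the reaction energies compared are electronic ones, for the gas phase; right-hand side less left-hand side, taken between the separate, relaxed molecules of the two sides: that is either member's reaction energy; a difference of 1.0 kcal/mol or less is too close to call; above that, the lower reaction energy is the more negative or less positive one.

The 3-(trifluoromethyl)phenyl member's reaction energy at M06-2X/def2-TZVP amounts to -16.1 kcal/mol, the ethyl member's to -20.6 kcal/mol; the two differ by 4.5 kcal/mol, with the ethyl member the lower.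

The 3-(trifluoromethyl)phenyl member has a reaction energy of -19.9 kcal/mol at ωB97M-V/def2-TZVP, the ethyl member one of -24.1 kcal/mol, so that the ethyl member lies 4.2 kcal/mol lower.

The ethyl member's reaction energy less the 3-(trifluoromethyl)phenyl member's equals the energy of an exchange on paper, in which the ethyl member's reaction runs forwards and the 3-(trifluoromethyl)phenyl member's backwards.

Putting ωB97M-V/def2-TZVP in place of M06-2X/def2-TZVP shifts the 3-(trifluoromethyl)phenyl member's reaction energy by -3.8 kcal/mol and the ethyl member's by -3.5 kcal/mol; with its sign, the difference is -4.5 kcal/mol before and -4.2 kcal/mol after the change, 0.3 kcal/mol apart.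

For this class the count runs over 837 pairs, which draw on 758 reactions: 0.2 kcal/mol is the median size of a difference's change, 3.3 kcal/mol that of a reaction energy's shift; in eight pairs out of ten the change is 0.4 kcal/mol or less; ranking is possible at M06-2X/def2-TZVP for 538 pairs: at ωB97M-V/def2-TZVP the ranking comes out the same in 514, opposite in none, too close to call in 24; the pairs counted for the class include this pair.

In the case of one more pair from this class, no correction is applied: the difference at M06-2X/def2-TZVP is taken over at ωB97M-V/def2-TZVP, and eight times out of ten that misses by 0.4 kcal/mol or less; the ranking is kept in 514 of 538 ranked pairs; a difference changes by 0.2 kcal/mol in the median, a reaction energy on its own shifts by 3.3 kcal/mol: at least twice as much; agreement between the two settings is counted; the accuracy of either level is a separate matter.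

The rule, applied to this pair, misses by 0.3 kcal/mol, within the 0.4 kcal/mol allowed; at M06-2X/def2-TZVP as at ωB97M-V/def2-TZVP, the lower reaction energy belongs to the ethyl member.

How often such an estimate holds was counted on some computed cases of the class; for further cases it may hold less often.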